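Look at the two rings as drawn before you think about any energy. The hydrogen member is `N[c:4]1[n:2][n:7][o:8][cH:3]1` and the methyl member is `C[c:3]1[o:8][n:7][n:2][c:4]1N`. Each is a ring of five atoms, and in each an amino group sits on C4. What is changed? Only the group on C3, the carbon joined to the ring oxygen O8. Where does that put the change? On an atom that gives up a bond. C3-O8 breaks, C4-N2 breaks, and the ring falls into an alkyne and the fragment `[N-]=[N+]=O`.

What would you guess from the structures alone? The forecaster reasoned that the amino group should act alike in both rings. It reasoned that O8 would keep the bonding electrons as its bond to C3 stretches, which should leave C3 short of electron density. A methyl group was expected to ease that shortage by donating toward C3. The forecaster thought that nothing in the methyl case would pull the other way. The methyl member should then have the easier climb, and the forecaster expected a gap between the two barriers to go with it.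

Now the energies, and you need the convention once: barriers are counted from the minimum at the reactant end of the path; unless something else is named they are given in electronic energy, in the gas phase, at ωB97M-V/def2-TZVP//B3LYP-D3(BJ)/def2-SVP. At this level of theory the barrier of the methyl member lies 2.4 kcal/mol above that of the hydrogen member. On the order of the two barriers: the forecast that the methyl member would have the lower barrier does not hold: the barrier for the hydrogen member, 74.3 kcal/mol, is lower than that for the methyl member, 76.7 kcal/mol. On the size of the gap: the forecast of 2.0 kcal/mol for the gap by which the methyl member would lie below the other came out 4.4 kcal/mol too large.

Turn to the two transition states. The changed group stands on C3. C3-O8 is the bond to ask about at the start, and the calculation finds that C3-O8 at the transition state of the methyl member, 2.22 Å, is longer than that bond at the transition state of the hydrogen member, 2.16 Å. How far along are the bonds? A word on the measure: the bond orders are of Wiberg's kind, in the IAO basis, at B3LYP-D3(BJ)/def2-SVP. By that measure the transition state is late in both members. For the remaining quantities the calculation finds that the two members are about the same in the C4-N2 distance, the mean share of their change in bond order that the two breaking bonds have made and the synchronicity, all at the transition state. Where does each path end? At this level the reaction energy in electronic energy between the minima at the two ends of the path at ωB97M-V/def2-TZVP//B3LYP-D3(BJ)/def2-SVP in the gas phase for the hydrogen member, 43.6 kcal/mol, is lower than that for the methyl member, 45.4 kcal/mol.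

What comes with the lower barrier in this pair? In this pair the lower barrier at ωB97M-V/def2-TZVP goes with the shorter C3-O8 distance at the transition state. Now the reaction energies. In this pair the lower barrier goes with the lower reaction energy between the minima at the two ends of the path.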